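Picture yourself handed two drawings, `C[C:3](=O)[NH2:4]` and `N[CH:1]=[O:9]`, and one product, `C[C:3](=O)[O:9][CH:1](N)[NH2:4]`. What did the forecaster think on seeing them? The forecaster pictured a ring of four atoms in which bonds are made and broken in one motion. The forecaster reasoned that the orbitals of such a ring could not line up well and that its angles would be squeezed.

Let us read the drawings ourselves. N4-C1 forms and C3-O9 forms. C3-N4 breaks. The reacting atoms C3, N4, C1 and O9 make up a ring of four atoms at the saddle point, and the product side is one molecule.

What else went into the forecast? The forecaster thought that N4 would be a weak nucleophile, since its lone pair was thought to be spread into the neighbouring carbonyl group. It reasoned that this sharing would have to be given up where the bond from N4 to the acetyl carbon stretches. The forecaster judged that the formyl carbon would be a reluctant partner, because the amino group on it was thought to feed electron density into its own carbonyl group. The forecaster expected the product to lie above the reactants in energy. The forecaster concluded that the transition state should therefore be late, that the breaking bond should already be stretched a long way, and that the new bond from N4 to the formyl carbon should be close to its final length. For the barrier, the forecaster expected a value beyond thermal reach.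

Now to the calculation, and you need the conventions before any energy: energies are given in electronic energy at B3LYP-D3/TZVP in the gas phase, unless something else is named, and a barrier is counted from the separate reactants, each as the data set optimised it on its own. The energies are the RGD1 data set's own, at B3LYP-D3/TZVP; the set assigned the saddle point to this reaction with a trained classifier and reports no path followed from it at a DFT level; bond orders and charges are ours, at B3LYP-D3(BJ)/def2-SVP on the data set's geometries.

What does the ring look like at the saddle point? The calculation gives 1.70 Å for N4-C1 and 1.79 Å for C3-O9 and 1.64 Å for C3-N4 at the transition state. One more convention: by bond order is meant the Wiberg bond order in the IAO basis, by charge the IAO charge, at B3LYP-D3(BJ)/def2-SVP on the data set's geometries. On how far each bond has come: N4-C1 has made 59% of its change in bond order at the transition state, and C3-O9 has made 39% of its change in bond order. For the breaking bond, C3-N4 has made 44% of its change in bond order. Over the whole ring, the three forming and breaking bonds have made 47% of their change in bond order on average.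

How high is the climb? The calculation gives a barrier of 49.3 kcal/mol in electronic energy at B3LYP-D3/TZVP in the gas phase (above the separate reactants, each as the data set optimised it on its own). Between the two sides it gives a reaction energy of 5.6 kcal/mol in electronic energy at B3LYP-D3/TZVP in the gas phase (between the molecules of the two sides, each as the data set optimised it on its own). For the way back it gives a reverse barrier of 43.7 kcal/mol in electronic energy at B3LYP-D3/TZVP in the gas phase (above the product as the data set optimised it on its own).

Now take the guesses one at a time with me. On the height: the blind forecast of 58.0 kcal/mol for the barrier in electronic energy at B3LYP-D3/TZVP in the gas phase (above the separate reactants, each as the data set optimised it on its own) came out 8.7 kcal/mol too high. On the look of the saddle point: the blind forecast that the transition state would be late does not hold: this is a central transition state. On the forming bond at nitrogen: the blind forecast of 1.65 Å for N4-C1 at the transition state came out 0.05 Å too short, which counts as a hit. On the breaking bond: the forecast of 1.95 Å for C3-N4 came out 0.31 Å too long.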